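In both reactions the alkene partner is `[CH2:1]=[C:6](C)[N+](=O)[O-]`: C6 carries a nitro group and a methyl group, and C1 is a methylene end. The azide is `C=C[N:7]=[N+:5]=[N-:9]` in the vinyl member and `C[N:7]=[N+:5]=[N-:9]` in the methyl member. The one group that varies sits on N7, and that atom gains a bond in the step. In the same step N7-C1 forms, N9-C6 forms, and C1-C6 and N7-N5 each drop to a single bond. N7, N5, N9, C6 and C1 thereby close into a ring of five atoms.

From the structures one would expect the nitro group to make the alkene strongly electron-poor, and the forecaster reasoned that donation from the azide should govern the addition. The forecaster pictured the methyl group as a mild sigma donor that would have no conjugation to lose. It argued that the vinyl group would conjugate with the azide and would pull density away from the reacting terminus. It expected part of that conjugation to be lost as N7 formed its new bond. The forecaster concluded that the methyl member should be the better donor and should have the lower barrier, and it guessed a figure for the gap.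

The level is ωB97M-V/def2-TZVP//B3LYP-D3(BJ)/def2-SVP in the gas phase and the energies are given in electronic energy, unless something else is named; a barrier is counted from the separated molecules. Concerning the order of the two barriers, the blind forecast that the methyl member would have the lower barrier holds: the barrier in electronic energy above the separated molecules at ωB97M-V/def2-TZVP//B3LYP-D3(BJ)/def2-SVP in the gas phase for the methyl member, 15.2 kcal/mol, is lower than that for the vinyl member, 18.0 kcal/mol. The barrier in electronic energy above the separated molecules at ωB97M-V/def2-TZVP//B3LYP-D3(BJ)/def2-SVP in the gas phase of the vinyl member lies 2.8 kcal/mol above that of the methyl member. On the size of this gap, the blind forecast of 2.0 kcal/mol for the gap by which the methyl member would lie below the other, both barriers taken in electronic energy above the separated molecules at ωB97M-V/def2-TZVP//B3LYP-D3(BJ)/def2-SVP in the gas phase, came out 0.8 kcal/mol too small, which counts as a hit.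

The varied group stands on N7. The next bond to ask about is N7-C1, the new bond on that atom. The optimised structures show an N7-C1 distance of 2.03 Å at the transition state of the methyl member and an N7-C1 distance of 2.06 Å at the transition state of the vinyl member. The other forming bond joins N9 to C6, and N9-C6 at the transition state of the methyl member, 2.27 Å, is longer than that bond at the transition state of the vinyl member, 2.23 Å. Read inside each structure, N7-C1 at the transition state of the methyl member, 2.03 Å, is shorter than N9-C6, 2.27 Å, and N7-C1 at the transition state of the vinyl member, 2.06 Å, is shorter than N9-C6, 2.23 Å.

The distances can be set beside the change in bond order. By bond order is meant the Wiberg bond order in the IAO basis, at B3LYP-D3(BJ)/def2-SVP. For the two forming bonds, the two members are about the same in the share of its change in bond order that N7-C1 has made and the share of its change in bond order that N9-C6 has made, all at the transition state. As for the place of the saddle point on the path, the transition state is early in both members.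

The step ends in `C=C[N:7]1[CH2:1][C@:6](C)([N+](=O)[O-])[N:9]=[N:5]1` for the vinyl member and `C[N:7]1[CH2:1][C@@:6](C)([N+](=O)[O-])[N:9]=[N:5]1` for the methyl member. In each ring N5 stands between N7 and N9, C6 is bonded to N9, and C1 links C6 to N7, which still carries the varied group. For these two closed rings, the reaction energy in electronic energy between the separate, relaxed molecules of the two sides at ωB97M-V/def2-TZVP//B3LYP-D3(BJ)/def2-SVP in the gas phase for the vinyl member, -32.0 kcal/mol, is lower than that for the methyl member, -30.8 kcal/mol. For a second pair of barriers, the barrier in electronic energy above the separated molecules at B3LYP-D3(BJ)/def2-SVP in the gas phase for the vinyl member, 12.1 kcal/mol, is higher than that for the methyl member, 10.1 kcal/mol.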